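Question: for the step `C[O:4][C@@H:5](C)[O:3][CH:7](C)C>>C[CH:5]=[O:3].C[O:4][CH:7](C)C`, how high is the barrier, how long are the changing bonds at the transition state, and where along the path does that transition state stand?

The forecaster could see the structures, the bonds that change, the level and the medium, but it could see no number of the calculation. On the left stands `C[O:4][C@@H:5](C)[O:3][CH:7](C)C`. C5 carries a methyl group, a hydrogen and two oxygens. O4 joins C5 to a methyl group, and O3 joins C5 to C7, the middle carbon of an isopropyl group. On the right stand `C[CH:5]=[O:3]` and `C[O:4][CH:7](C)C`. Read from the labels, C7-O4 forms, C7-O3 breaks and C5-O4 breaks, while C5-O3 rises to a double bond. C7 moves from O3 to O4, and C5 and O3 remain as the carbonyl pair of `C[CH:5]=[O:3]`. Every heavy atom of the left side appears in one of the two products. The reacting atoms C5, O3, C7 and O4 make a ring of four atoms at the transition state.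

The forecaster reasoned that a carbon shifting through such a ring should be costly. It thought that C7 would have to bond to both oxygens at once with poor orbital alignment. The forecaster argued that the two methyl groups on C7 and the lone pairs of the oxygens should ease a partial positive charge on C7 somewhat. It judged that the methyl group on C5 and O3 should make the loosening of C5-O4 less expensive. The forecaster concluded that the cyclic geometry and an ion-pair-like separation of charge should both add to the barrier. It expected a figure in the range of related concerted fragmentations. The forecaster expected C7 to lie nearly midway between the two oxygens. It expected C7-O3 to be slightly longer than C7-O4. It reasoned that the transition state should be central since the two ends of the path should be nearly balanced in energy.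

The calculation now takes these points one by one. What follows is electronic energy at ωB97M-V/def2-TZVP on geometries from B3LYP-D3(BJ)/def2-SVP in the gas phase wherever nothing else is named, with each barrier counted from the minimum at the reactant end of the path. Which motion crosses the saddle point? The optimised saddle point carries a single imaginary frequency of 426i cm-1. The path has a single stage.

How high does that saddle point stand? In the calculation, keeping the structures of the saddle point and of the minima on both sides as B3LYP-D3(BJ)/def2-SVP gave them, the barrier in electronic energy above the minimum at the reactant end of the path in the gas phase is 69.5 kcal/mol at B3LYP-D3(BJ)/def2-SVP, 77.5 kcal/mol at M06-2X/def2-TZVP and 73.0 kcal/mol at ωB97M-V/def2-TZVP. The blind forecast of 54.0 kcal/mol for the barrier in electronic energy above the minimum at the reactant end of the path at ωB97M-V/def2-TZVP//B3LYP-D3(BJ)/def2-SVP in the gas phase was 19.0 kcal/mol too low. For the step as a whole, the calculation has a reaction energy in electronic energy between the minima at the two ends of the path at ωB97M-V/def2-TZVP//B3LYP-D3(BJ)/def2-SVP in the gas phase that comes to 7.1 kcal/mol. At this level, the step is more uphill than the near balance that the forecaster expected between the two ends.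

What do the changing bonds measure at the saddle point? The bond that C7 gives up has C7-O3 measuring 1.43 Å at the reactant end of the path and C7-O3 measuring 2.27 Å at the transition state. The forecast of 2.08 Å for C7-O3 was 0.19 Å too short. On the forming side, the computed structures have C7-O4 measuring 1.43 Å at the product end of the path and C7-O4 measuring 2.09 Å at the transition state. The forecast of 2.02 Å for C7-O4 was 0.07 Å too short, which counts as a hit. The other breaking bond has C5-O4 measuring 1.42 Å at the reactant end of the path and C5-O4 measuring 1.54 Å at the transition state.

Lengths alone leave open where the saddle point stands on the path, and bond orders come in here. The bond orders are of Wiberg's kind, in the IAO basis and the charges are IAO charges, at B3LYP-D3(BJ)/def2-SVP. Around C7 the saddle point has a bond order of 0.34 for C7-O4 at the transition state and a bond order of 0.28 for C7-O3. Around C5 the ring has a bond order of 0.72 for C5-O4 and a bond order of 1.27 for C5-O3. The motion of the imaginary mode is spread over the three bonds. Of the stretching of the three forming and breaking bonds in the imaginary mode, C7-O3 makes up 43%, and of the stretching of the three forming and breaking bonds in the imaginary mode, C7-O4 makes up 40%. Of the stretching of the three forming and breaking bonds in the imaginary mode, C5-O4 makes up 17%. How far has each bond come? C7-O3 has made 70% of its change in bond order at the transition state, and C7-O4 has made 36% of its change in bond order. C5-O4 has made 23% of its change in bond order. The three forming and breaking bonds have made 43% of their change in bond order on average. The blind forecast that the transition state would be central holds: the transition state is central.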